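Student: How high is the barrier of this step, and how far does that number differ from one level of theory to another?

Tutor: Start with the reactant as drawn, `C[N+:8](C)([C@@H:9](CCc1ccco1)[CH3:1])[O-:4]`. N8 carries a formal positive charge and is bonded to two methyl groups, to C9, and to O4, which carries a formal negative charge. C9 holds one hydrogen, the methyl carbon C1, and a two-carbon chain ending on a five-membered ring with one oxygen in it. H1 is one of the hydrogens on C1, and the drawing has N8, C9 and C1 in a row between O4 and H1.

The whole step is `C[N+:8](C)([C@@H:9](CCc1ccco1)[CH3:1])[O-:4]>>c1coc(CC[CH:9]=[CH2:1])c1.C[N:8](C)[OH:4]`. Lay the two sides next to each other: the H1-O4 bond forms, H1-C1 breaks, C9-N8 breaks, and C1-C9 rises to a double bond.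

The step drawn here, read from left to right, is a Cope elimination.

Two questions are open. How high does the saddle point between these sides stand? And where do the separate products lie relative to the reactant?

The saddle point and the minima on both sides were optimised at B3LYP-D3(BJ)/def2-SVP, and each other level here is a single point on those structures. The level is B3LYP-D3(BJ)/def2-SVP in the gas phase, the energies are given in electronic energy and a barrier is counted from the reactant at its lowest located minimum, unless something else is named. The climb to the saddle point comes out as a barrier of 19.1 kcal/mol above the reactant at its lowest located minimum, in electronic energy at B3LYP-D3(BJ)/def2-SVP in the gas phase. For the two sides, the calculation has a reaction energy of 8.2 kcal/mol between the separate, relaxed molecules of the two sides, in electronic energy at B3LYP-D3(BJ)/def2-SVP in the gas phase.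

Now take the neighbour by name, on the same basis set. Its single point yields a barrier of 17.0 kcal/mol above the reactant at its lowest located minimum, in electronic energy at B3LYP/def2-SVP//B3LYP-D3(BJ)/def2-SVP in the gas phase. The two sides come to a reaction energy of -0.4 kcal/mol between the separate, relaxed molecules of the two sides, in electronic energy at B3LYP/def2-SVP//B3LYP-D3(BJ)/def2-SVP in the gas phase. With B3LYP-D3(BJ)/def2-SVP as the reference, B3LYP/def2-SVP//B3LYP-D3(BJ)/def2-SVP gives a barrier, counted from the reactant at its lowest located minimum, that is 2.1 kcal/mol lower, in electronic energy in the gas phase.

Next, keep that basis set and change the functional. This single point yields a barrier of 20.3 kcal/mol above the reactant at its lowest located minimum, in electronic energy at PBE0-D3(BJ)/def2-SVP//B3LYP-D3(BJ)/def2-SVP in the gas phase. For the two sides there is a reaction energy of 11.8 kcal/mol between the separate, relaxed molecules of the two sides, in electronic energy at PBE0-D3(BJ)/def2-SVP//B3LYP-D3(BJ)/def2-SVP in the gas phase. With B3LYP-D3(BJ)/def2-SVP as the reference, PBE0-D3(BJ)/def2-SVP//B3LYP-D3(BJ)/def2-SVP gives a barrier, counted from the reactant at its lowest located minimum, that is 1.2 kcal/mol higher, in electronic energy in the gas phase.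

The remaining level differs in both functional and basis set. Its single point yields a barrier of 27.1 kcal/mol above the reactant at its lowest located minimum, in electronic energy at M06-2X/6-311+G(d,p)//B3LYP-D3(BJ)/def2-SVP in the gas phase. The two sides come to a reaction energy of 7.7 kcal/mol between the separate, relaxed molecules of the two sides, in electronic energy at M06-2X/6-311+G(d,p)//B3LYP-D3(BJ)/def2-SVP in the gas phase. With B3LYP-D3(BJ)/def2-SVP as the reference, M06-2X/6-311+G(d,p)//B3LYP-D3(BJ)/def2-SVP gives a barrier, counted from the reactant at its lowest located minimum, that is 8.0 kcal/mol higher, in electronic energy in the gas phase.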